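`C=[CH:4][N:3](C)C.[H]/[N:6]=[CH:7]/N`

Four atoms make up the ring in which the bonds change at the transition state: N3 and C4 come from `C=[CH:4][N:3](C)C`, and N6 and C7 come from `[H]/[N:6]=[CH:7]/N`. Each partner brings two ring atoms, and around the ring they run N3, C4, N6, C7 and back to N3. In the first partner, N3 carries two methyl groups and is bonded to C4, the inner carbon of a vinyl group. In the second partner, C7 carries an amino group and a hydrogen, and a double bond joins it to N6, which bears one hydrogen. Written with labels, the exchange is `C=[CH:4][N:3](C)C.[H]/[N:6]=[CH:7]/N>>C=[CH:4][NH:6][C@H:7](N)[N:3](C)C`. N3-C4 breaks. N3-C7 forms, C4-N6 forms, and C7-N6 drops to a single bond. The dimethylamino group moves from C4 to C7, N6 takes its place on C4, and the vinyl group ends up on N6. N3 keeps its two methyl groups, and the double bond to the methylene end stands on both sides of the reaction. C7 ends up bearing four different groups.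

Two paths lead from these partners, and they share this whole list of bonds. Path 1 ends at `C=[CH:4][NH:6][C@H:7](N)[N:3](C)C`, with the configuration at C7 specified, and path 2 ends at `C=[CH:4][NH:6][CH:7](N)[N:3](C)C`, with that configuration left open. The two paths are one and the same reaction, which gives both enantiomers, and any gap between their numbers comes only from the shapes of the structures computed, not from the hand or stereo mark drawn. A list of bonds leaves the two paths side by side, and the transition states are the place to tell those shapes apart. Bond orders are Wiberg bond orders in the IAO basis, at B3LYP-D3(BJ)/def2-SVP. How long are N3-C7, C4-N6 and N3-C4 at each transition state? How far has each bond come on its way from reactant to product? Where do the two transition states agree, and where do they part? How high is each barrier?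

Path 1 comes first. Its optimised saddle point shows 1.73 Å for N3-C7 and 1.77 Å for C4-N6 and 1.57 Å for N3-C4 at the transition state of path 1. N3-C7 stands at 64% of its change in bond order, and C4-N6 stands at 50% of its change in bond order. Set beside the bond that breaks, at the transition state of path 1, N3-C4 is less advanced than N3-C7, and at the transition state of path 1, C4-N6 is further along than N3-C4.

Path 2 has its own saddle point, with 1.63 Å for N3-C7 and 1.86 Å for C4-N6 and 1.55 Å for N3-C4 at the transition state of path 2. N3-C7 stands at 73% of its change in bond order, and C4-N6 stands at 44% of its change in bond order. Within this path, N3-C7 is further along than C4-N6 at the transition state of path 2, and at the transition state of path 2, N3-C4 is less advanced than N3-C7.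

What do the two saddle points share? The transition state is central in both paths. The two paths are about the same in the N3-C4 distance and the share of its change in bond order that N3-C4 has made, all at the transition state. The new bond at C7 is the next place to look. N3-C7 at the transition state of path 2, 1.63 Å, is shorter than that bond at the transition state of path 1, 1.73 Å, and the share of its change in bond order that N3-C7 has made at the transition state of path 2, 73%, is larger than that at the transition state of path 1, 64%. The new bond at C4 comes next. C4-N6 at the transition state of path 2, 1.86 Å, is longer than that bond at the transition state of path 1, 1.77 Å, and the share of its change in bond order that C4-N6 has made at the transition state of path 2, 44%, is smaller than that at the transition state of path 1, 50%.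

The heights of the two saddle points remain. What follows is electronic energy at ωB97M-V/def2-TZVP on geometries from B3LYP-D3(BJ)/def2-SVP in the gas phase wherever nothing else is named, with each barrier counted from the complex of the two partners. Taking the paths in order, from path 1 to path 2 the barrier in electronic energy above the complex of the two partners at ωB97M-V/def2-TZVP//B3LYP-D3(BJ)/def2-SVP in the gas phase goes down by 1.4 kcal/mol, from 63.3 kcal/mol to 61.9 kcal/mol. At ωB97M-V/def2-TZVP, path 2 has a lower barrier than path 1, a verdict on the shapes computed and not a choice between products. The two levels tried split on this verdict. Path 1 has a 65.3 kcal/mol barrier in electronic energy above the complex of the two partners at B3LYP-D3(BJ)/def2-SVP in the gas phase on path 1. Path 2 has a 65.5 kcal/mol barrier in electronic energy above the complex of the two partners at B3LYP-D3(BJ)/def2-SVP in the gas phase on path 2.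

What of the two ends of the paths? The reaction energy in electronic energy between the minima at the two ends of the path at ωB97M-V/def2-TZVP//B3LYP-D3(BJ)/def2-SVP in the gas phase on path 2, -1.0 kcal/mol, is lower than that on path 1, 1.5 kcal/mol.

And the C4-N6 distance at the transition state: does it go along with the barrier in this pair?

In this pair the lower barrier in electronic energy above the complex of the two partners at ωB97M-V/def2-TZVP//B3LYP-D3(BJ)/def2-SVP in the gas phase goes with the longer C4-N6 distance at the transition state.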